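`CC(=O)OC[C:1](=[O:5])[CH:4]=[C:8]=[O:7].[CH:10]#[CH:2]>>CC(=O)OC[c:1]1[o:5][cH:10][cH:2][c:8](=[O:7])[cH:4]1`

`C[C:1](=[O:5])[CH:4]=[C:8]=[O:7].[CH:10]#[CH:2]>>C[c:1]1[o:5][cH:10][cH:2][c:8](=[O:7])[cH:4]1`

Taken from left to right as drawn, the one reaction is a [4+2] cycloaddition of an alpha-oxoketene with an alkyne to a 4H-pyran-4-one and so is the other.

One group tells the two reactions apart: the acetoxymethyl member has an acetoxymethyl group on C1 where the methyl member has a methyl group. The left-hand side of each member holds two molecules. One is the alpha-oxoketene, a chain in which the carbonyl carbon C1, double-bonded to O5, is joined to C4, and C4 is double-bonded to the ketene carbon C8, which bears O7. The other is the alkyne, whose two carbons are C10 and C2. The right-hand side of each member is one molecule built on a six-membered ring with one oxygen in it. Two new bonds appear on that side, O5-C10 and C8-C2, and they close the ring. No bond is lost outright as drawn. O5-C1 drops to a single bond, and C4-C8 drops to a single bond. C1-C4 rises to a double bond. C10-C2 drops from a triple to a double bond. The changed group sits on C1 on each side, an atom whose bonds change: on the left-hand side at the carbonyl carbon, on the right-hand side at the ring carbon bonded to O5 and C4.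

For both members the reaction energy is taken between the separate, relaxed molecules of the two sides, right-hand side less left-hand side; the level B3LYP-D3(BJ)/def2-SVP and electronic energy are common to the four reaction energies; which member has the lower, that is the more negative, reaction energy is said only for differences above 1.0 kcal/mol; the structures of reactants and products were optimised once, in the gas phase, and both media use them.

In the gas phase, -61.4 kcal/mol is computed as the reaction energy of the acetoxymethyl member, -65.0 kcal/mol as that of the methyl member, so that the methyl member lies 3.6 kcal/mol lower.

In a conductor-like polarizable continuum model of acetonitrile the acetoxymethyl member shows a reaction energy of -61.0 kcal/mol, the methyl member one of -63.9 kcal/mol; the methyl member's reaction energy is the lower of the two, by 2.9 kcal/mol.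

Subtracting the acetoxymethyl member's reaction energy from the methyl member's gives the energy of a formal exchange: the methyl member's reaction forwards, the acetoxymethyl member's backwards.

From the gas phase to the conductor-like model of acetonitrile, +0.4 kcal/mol is the shift of the acetoxymethyl member's reaction energy and +1.1 kcal/mol that of the methyl member's; that takes the difference from -3.6 kcal/mol to -2.9 kcal/mol: a change of 0.7 kcal/mol.

Within the class (333 counted pairs from 229 reactions), one reaction energy shifts by 0.9 kcal/mol and a pair's difference by 0.4 kcal/mol (median sizes); in eight pairs out of ten the difference changes by 1.1 kcal/mol at most; for the 217 pairs that can be ranked in the gas phase, the ranking in the conductor-like model of acetonitrile is the same in 196, reversed in 1 and too close to call in 20; that count includes this pair.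

For one more pair from the class, estimate the difference in the conductor-like model of acetonitrile by the one in the gas phase; eight times out of ten the two lie within 1.1 kcal/mol; of the 217 ranked pairs the ranking survives in 196; single reaction energies are shifted at least twice as much, 0.9 kcal/mol against 0.4 kcal/mol in the median; the counts compare one setting with the other and give no verdict on the continuum model.

This pair: a change of 0.7 kcal/mol in the difference, within the 1.1 kcal/mol that covers eight pairs in ten; and the methyl member keeps the lower reaction energy from the gas phase to the conductor-like model of acetonitrile.

How often such an estimate holds was counted on some computed cases of the class; for further cases it may hold less often.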